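`c1ccc(-c2cc[n:5]cc2)cc1.C[C:1](=[O:9])[O:6][OH:4]`

Bonds to make: N5-O4 and H4-O9. Bonds to break: O4-H4 and O4-O6. All of it sits in one drawn step: `c1ccc(-c2cc[n:5]cc2)cc1.C[C:1](=[O:9])[O:6][OH:4]>>c1ccc(-c2cc[n+:5]([O-:4])cc2)cc1.C[C:1]([OH:9])=[O:6]`. As drawn, from left to right, this step is an oxidation of a pyridine at nitrogen to its N-oxide by a peracid.

Notes on the structures. Reactant one, `c1ccc(-c2cc[n:5]cc2)cc1`, is a six-membered ring with N5 in it and a phenyl ring on the carbon opposite N5. N5 has two ring neighbours and carries no hydrogen. Reactant two, `C[C:1](=[O:9])[O:6][OH:4]`, is a short chain: a methyl carbon, C1, O6, O4, H4, with O9 drawn double to C1. Pairs to remember there: O6 bonded to O4, O4 bonded to H4. In `[O-:4][n+:5]1ccc(-c2ccccc2)cc1` O4 is bonded to N5, with a formal plus on N5 and a formal minus on O4. In `C[C:1](=[O:6])[OH:9]` the former H4 is bonded to O9, and C1 is drawn double to O6 and single to O9. So O4 changes partner from O6 to N5, and H4 changes partner from O4 to O9. Oxygen check: the peracid is drawn with three oxygens, O9, O6 and O4; the acid keeps O9 and O6, and the N-oxide has O4. The methyl group and the phenyl ring are drawn alike on both sides.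

Conventions for these notes: what follows is electronic energy at B3LYP-D3(BJ)/def2-SVP in the gas phase wherever nothing else is named, with each barrier counted from the complex of the two partners. Also, by bond order is meant the Wiberg bond order in the IAO basis, by charge the IAO charge.

Two atoms to watch on the path are O4 and H4, with N5 and O9 as the atoms they go to. In the calculation, at 25% of the stretch of the path in which the bonds change the electronic energy at B3LYP-D3(BJ)/def2-SVP in the gas phase is 23.9 kcal/mol above the complex of the two partners, with N5-O4 at 1.97 Å (bond order 0.30), H4-O9 at 1.66 Å (0.13), O4-H4 at 1.00 Å (0.72), O4-O6 at 1.72 Å (0.64).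

The path runs in one stage.

Where does the transition state lie? The transition state lies at 43% of the stretch of the path in which the bonds change.

How high is it? The calculation gives a barrier in electronic energy above the complex of the two partners at B3LYP-D3(BJ)/def2-SVP in the gas phase that comes to 25.8 kcal/mol. Beside it stands a barrier in electronic energy above the complex of the two partners at ωB97M-V/def2-TZVP//B3LYP-D3(BJ)/def2-SVP in the gas phase that comes to 31.3 kcal/mol.

How far have the bonds come by then, in bond order? The four forming and breaking bonds have made 29% of their change in bond order at the transition state, on average: by that measure (under 40% early, over 60% late) it is early; where it lies on the way, in per cent of the stretch, is another measure.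

Do the bonds change together or one after the other? Along the path O4-O6 changes before O4-H4. On the side of the hydrogen, along the path H4-O9 lags behind N5-O4.

Now H4 again, between O4 and O9, and O6 next to O4. On the computed path, at 99% of the stretch of the path in which the bonds change the electronic energy at B3LYP-D3(BJ)/def2-SVP in the gas phase is 6.1 kcal/mol below the complex of the two partners, with N5-O4 at 1.37 Å (bond order 1.13), H4-O9 at 1.06 Å (0.64), O4-H4 at 1.49 Å (0.22), O4-O6 at 2.31 Å (0.02). The point at 99% of that stretch is not the path's end: its energy stands 23.2 kcal/mol above the minimum at the product end of the path. The path as a whole has a reaction energy of -29.3 kcal/mol in electronic energy between the minima at the two ends of the path at B3LYP-D3(BJ)/def2-SVP in the gas phase.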